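Start at one end of the chain on the left of `Cc1ccc(/[CH:3]=[CH:4]/[CH2:1][O:8][CH:5]=[CH2:7])cc1>>Cc1ccc([C@@H:3]([CH2:7][CH:5]=[O:8])[CH:4]=[CH2:1])cc1` and read to the other. C7 is a terminal methylene carbon, double-bonded to C5. C5 carries one hydrogen and O8. O8 links C5 to C1, a methylene carbon. C1 is joined to C4, and C4 shares a double bond with C3. C3 carries one hydrogen and a phenyl ring with a methyl group para to C3. The molecule is an allyl vinyl ether, with the ring on the allyl end that is remote from the oxygen.

Which bonds must change to reach the right side? C3 and C7 stand at the two ends of the chain, and C7-C3 forms. O8 sits in the middle of the chain, and O8-C1 breaks. C5-O8 rises to a double bond, and C5 is then the carbon of an aldehyde group. C1-C4 rises to a double bond, and C1 and C4 are then a terminal vinyl group. C7-C5 drops to a single bond. C4-C3 drops to a single bond. This is an aliphatic Claisen rearrangement.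

What does the step leave on C3, and what shape do the atoms take on the way? In the product C3 is a saturated carbon with four different groups: a hydrogen, the phenyl ring, the vinyl group through C4, and C7, which leads on to the aldehyde group. At the transition state the reacting atoms C1, C3, C4, C5, C7 and O8 form a ring of six atoms, and the shape of that ring is a boat.

How high is the pass between the ether and the aldehyde?

Energies are electronic, at B3LYP-D3(BJ)/def2-SVP; the barrier is counted from the minimum at the reactant end of the path; each number in a solvent rests on single points at the gas-phase geometries and is set against the gas phase; 0.5 kcal/mol or less counts as about the same. The calculation finds a barrier of 30.2 kcal/mol in the gas phase. In the conductor-like model acetonitrile lowers the barrier by 1.6 kcal/mol and toluene lowers it by 0.8 kcal/mol. In SMD acetonitrile lowers the barrier by 1.0 kcal/mol and toluene lowers it by 0.6 kcal/mol. Between the conductor-like model and SMD the barrier differs most for acetonitrile: by 0.6 kcal/mol, SMD's being the higher.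

Charges are IAO charges. The labelled atoms are C1, C3, C4, C5, C7 and O8 as drawn, the atoms of the chain from C3 to C7, and at them C7-C3 forms, O8-C1 breaks, C5-O8 rises to a double bond, C1-C4 rises to a double bond, C7-C5 drops to a single bond and C4-C3 drops to a single bond. The labelled atoms bear 0.17 e more charge, whatever its sign, at the transition state than at the reactant end of the path. Take 100 steps computed alike whose labelled atoms bear over 0.10 e more charge, signs aside, at the transition state: acetonitrile in the conductor-like model lowers the barrier in 64 of them, leaves it about the same in 20 and raises it in 16; this step is among the 64 with the lower barrier; in SMD acetonitrile lowers this step's barrier.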